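The bonds to make in `[CH:1]#[N+:7][CH2-:6].CC[C:9]#[C:5]C(=O)OC>>CC[C:9]1=[C:5](C(=O)OC)[CH2:6][N:7]=[CH:1]1` are C1-C9 and C6-C5. As drawn, from left to right, this step is a 1,3-dipolar cycloaddition of a nitrile ylide to an alkyne. Nothing has to be broken outright; the old bonds at these atoms change in multiplicity alone. Two molecules stand on the left. The ylide `[CH:1]#[N+:7][CH2-:6]` is a chain of three heavy atoms: C1 carries one hydrogen and a triple bond to N7, N7 has a formal positive charge and a single bond to C6, and C6 is a methylene end with a formal negative charge. The alkyne `CC[C:9]#[C:5]C(=O)OC` has its triple bond between C9 and C5; C9 bears an ethyl group, C5 bears a methyl ester group, and neither bears a hydrogen. The product `CC[C:9]1=[C:5](C(=O)OC)[CH2:6][N:7]=[CH:1]1` is one molecule without formal charges, built on a five-membered ring of four carbons and one nitrogen. In that ring C9 and C5 share a double bond where the alkyne had a triple bond, C6 is a methylene between C5 and N7, and N7 has a double bond to C1 where the ylide had a triple bond. C1, with its hydrogen, is the neighbour of the ethyl-bearing C9, and C6 is the neighbour of the ester-bearing C5. A reaction energy is the difference between the separate, relaxed molecules of the two sides; both levels are run on one set of geometries, from B3LYP-D3(BJ)/def2-SVP; all energies are electronic energies in the gas phase. At B3LYP-D3(BJ)/def2-SVP this step's reaction energy is -97.2 kcal/mol; at ωB97M-V/def2-TZVP it is -99.5 kcal/mol, a shift of -2.3 kcal/mol. For this class (296 counted steps), the same change of level shifts the reaction energy by -2.9 kcal/mol in the median, by -4.5 kcal/mol to -2.2 kcal/mol in eight of ten; this step is among those counted and lies inside that span. With a further step of this class in hand, take 2.9 kcal/mol off the value at B3LYP-D3(BJ)/def2-SVP, and the result estimates that step's reaction energy at ωB97M-V/def2-TZVP, with a margin of 1.6 kcal/mol, as far as that span reaches from the median; the margin tells how well the one level can stand in for the other in this class, not how accurate either is. On this step: -97.2 kcal/mol less 2.9 kcal/mol gives -100.1 kcal/mol; the calculation at ωB97M-V/def2-TZVP has -99.5 kcal/mol; the difference, 0.6 kcal/mol, is inside the margin.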